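Both paths start from the same two molecules, the aryl azide `N#Cc1cccc([N:6]=[N+:9]=[N-:3])c1` and the alkene `C/[CH:2]=[CH:1]\[N+](=O)[O-]`. Fix the labels now. N6 carries the aryl group with its cyano substituent, N9 is the middle nitrogen with a formal positive charge, and N3 is the terminal nitrogen with a formal negative charge. In the alkene, C2 carries the methyl group and C1 carries the nitro group, and each of the two also has one hydrogen.

Shared ground: N6 and N3 each pick up one carbon, and a ring of five atoms closes, three nitrogens and two carbons. C1-C2 drops to a single bond, and N6-N9 drops to a single bond. In both drawn products a double bond joins N9 and N3.

The fork is only about which nitrogen meets which carbon. One way is `N#Cc1cccc([N:6]=[N+:9]=[N-:3])c1.C/[CH:2]=[CH:1]\[N+](=O)[O-]>>C[C@H:2]1[N:6](c2cccc(C#N)c2)[N:9]=[N:3][C@H:1]1[N+](=O)[O-]`. The nitro-bearing carbon at terminal nitrogen path forms N6-C2 and N3-C1. Walking round its product from N6, you meet the methyl-bearing carbon, then the nitro-bearing carbon, then N3 and N9.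

The other way is `N#Cc1cccc([N:6]=[N+:9]=[N-:3])c1.C/[CH:2]=[CH:1]\[N+](=O)[O-]>>C[C@@H:2]1[N:3]=[N:9][N:6](c2cccc(C#N)c2)[C@@H:1]1[N+](=O)[O-]`. The nitro-bearing carbon at substituted nitrogen path forms N6-C1 and N3-C2. Walking round from N6 this time, you meet the nitro-bearing carbon, then the methyl-bearing carbon, then N3 and N9.

Open questions for later me. How high is the barrier on each path? Is the gap between them large enough to name a winner? At each transition state, how do the two new bonds stand against each other? What charge sits on each alkene carbon there? And how do the two products compare in energy?

Each transition state holds a ring of five atoms made of N6, N9, N3, C1 and C2. One convention for the rest of these notes: charges are IAO charges and bond orders are Wiberg bond orders in the IAO basis, at B3LYP-D3(BJ)/def2-SVP. On position along the path, the transition state is early in both paths.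

Energies next. What follows is electronic energy at ωB97M-V/def2-TZVP on geometries from B3LYP-D3(BJ)/def2-SVP in the gas phase, with each barrier counted from the separated molecules, wherever nothing else is named. In the calculation, the barrier in electronic energy above the separated molecules at ωB97M-V/def2-TZVP//B3LYP-D3(BJ)/def2-SVP in the gas phase on the nitro-bearing carbon at substituted nitrogen path, 18.6 kcal/mol, and that on the nitro-bearing carbon at terminal nitrogen path, 17.8 kcal/mol, are about the same. Put as a gap, the barrier in electronic energy above the separated molecules at ωB97M-V/def2-TZVP//B3LYP-D3(BJ)/def2-SVP in the gas phase of the nitro-bearing carbon at terminal nitrogen path and that of the nitro-bearing carbon at substituted nitrogen path lie 0.8 kcal/mol apart, which counts as about the same. The nitro-bearing carbon at terminal nitrogen path and the nitro-bearing carbon at substituted nitrogen path lie too close to name a winner.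

Now for what sets the two transition states apart, one question at a time. How evenly do the two new bonds share the work on each path? For the balance between them, the synchronicity at the transition state of the nitro-bearing carbon at substituted nitrogen path, 0.80, is smaller than that at the transition state of the nitro-bearing carbon at terminal nitrogen path, 0.98. Bond by bond, at the transition state of the nitro-bearing carbon at terminal nitrogen path, N6-C2 and N3-C1 are about equally far along. On the other branch, at the transition state of the nitro-bearing carbon at substituted nitrogen path, N3-C2 is further along than N6-C1.

Keep straight what those labels mean. In that branch N3-C2 joins the terminal nitrogen to the methyl-bearing carbon, and N6-C1 joins the nitrogen with the aryl group to the nitro-bearing carbon.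

What about the two alkene carbons? The computed structures show C2 with a charge of -0.06 e at the transition state of the nitro-bearing carbon at terminal nitrogen path and C1 with a charge of -0.13 e. Over on the other branch there is C2 with a charge of -0.09 e at the transition state of the nitro-bearing carbon at substituted nitrogen path and C1 with a charge of -0.09 e. Side by side, the two paths are about the same in the mean share of their change in bond order that the two forming bonds have made, the charge on N6 and the charge on N3, all at the transition state.

Now the products, `C[C@@H]1[C@H]([N+](=O)[O-])N=NN1c1cccc(C#N)c1` and `C[C@@H]1N=NN(c2cccc(C#N)c2)[C@@H]1[N+](=O)[O-]`, both five-membered rings with the same substituents in a different arrangement. The reaction energy in electronic energy between the separate, relaxed molecules of the two sides at ωB97M-V/def2-TZVP//B3LYP-D3(BJ)/def2-SVP in the gas phase on the nitro-bearing carbon at substituted nitrogen path, -33.7 kcal/mol, is lower than that on the nitro-bearing carbon at terminal nitrogen path, -28.6 kcal/mol.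

Final entry for the pair of saddle points: the barrier in electronic energy above the separated molecules at B3LYP-D3(BJ)/def2-SVP in the gas phase on the nitro-bearing carbon at substituted nitrogen path, 12.3 kcal/mol, and that on the nitro-bearing carbon at terminal nitrogen path, 12.5 kcal/mol, are about the same.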